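We begin with what the two paths share. Both start from the same pair of molecules, the azide `COC[N:3]=[N+:5]=[N-:6]` and the alkene `COC(=O)C[C:7](C)=[CH2:9]`, and the labels stay the same on both paths. In the azide, N3 carries the methoxymethyl group, N5 stands in the middle of the nitrogen chain and N6 is its bare end. In the alkene, C7 carries a methyl group and the methylene that leads to the ester group, while C9 is the plain methylene end. Each path joins the two ends of the nitrogen chain to the two carbons of the double bond. Two bonds form on each path, and each closes a ring of five atoms: N3, N5, N6 and the two carbons. C7-C9 drops to a single bond on both paths, and N3-N5 drops to a single bond too.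

Now the fork. What differs is which carbon goes to which nitrogen. The substituted carbon at substituted nitrogen path runs `COC[N:3]=[N+:5]=[N-:6].COC(=O)C[C:7](C)=[CH2:9]>>COC[N:3]1[N:5]=[N:6][CH2:9][C@@:7]1(C)CC(=O)OC`. Its new bonds are N3-C7 and N6-C9, and the ring it closes is `COC[N:3]1[N:5]=[N:6][CH2:9][C@@:7]1(C)CC(=O)OC`, with C7 bonded to the nitrogen that holds the methoxymethyl group. The substituted carbon at terminal nitrogen path runs `COC[N:3]=[N+:5]=[N-:6].COC(=O)C[C:7](C)=[CH2:9]>>COC[N:3]1[N:5]=[N:6][C@@:7](C)(CC(=O)OC)[CH2:9]1`. Its new bonds are N3-C9 and N6-C7, and its ring is `COC[N:3]1[CH2:9][C@:7](C)(CC(=O)OC)[N:6]=[N:5]1`, with C7 bonded to the bare end of the chain. In both drawn rings, N5 and N6 are joined by a double bond.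

Before we ask anything of the new bonds, by bond order is meant the Wiberg bond order in the IAO basis, at B3LYP-D3(BJ)/def2-SVP. Three things are open. How long are the forming bonds at each transition state, and how far have they come? How high is the barrier on each path? And what, if anything, tells the two transition states apart?

We walk the two paths in turn, and the reacting atoms form a ring of five atoms at each transition state. We take the pairing of C7 with N3 to begin with. The optimised structure has N3-C7 at 2.21 Å and N6-C9 at 2.14 Å at the transition state of the substituted carbon at substituted nitrogen path. How far have these two bonds come? N3-C7 stands at 29% of its change in bond order, and N6-C9 stands at 36% of its change in bond order.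

Now the other pairing, C9 with N3 and C7 with N6. The calculation finds N3-C9 at 2.17 Å and N6-C7 at 2.15 Å at the transition state of the substituted carbon at terminal nitrogen path. We put the same question to these two bonds. N3-C9 stands at 33% of its change in bond order, and N6-C7 stands at 35% of its change in bond order.

With both structures on the board, we turn to energies. Here the level is ωB97M-V/def2-TZVP//B3LYP-D3(BJ)/def2-SVP in the gas phase, energies are told in electronic energy and a barrier is measured from the separated molecules, save where something else is named. How high is each barrier? On that question, the barrier in electronic energy above the separated molecules at ωB97M-V/def2-TZVP//B3LYP-D3(BJ)/def2-SVP in the gas phase on the substituted carbon at terminal nitrogen path, 20.0 kcal/mol, and that on the substituted carbon at substituted nitrogen path, 20.2 kcal/mol, are about the same. Set side by side, the barrier in electronic energy above the separated molecules at ωB97M-V/def2-TZVP//B3LYP-D3(BJ)/def2-SVP in the gas phase of the substituted carbon at substituted nitrogen path and that of the substituted carbon at terminal nitrogen path lie 0.2 kcal/mol apart, which counts as about the same. For the verdict, the substituted carbon at terminal nitrogen path and the substituted carbon at substituted nitrogen path lie too close to name a winner.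

What about the transition states themselves? Where do they stand on the way from the separated molecules to the ring? In the calculation, the transition state is early in both paths. And how do the two forming bonds compare inside each structure? For the pairing of C9 with N3, N3-C9 at the transition state of the substituted carbon at terminal nitrogen path, 2.17 Å, and N6-C7, 2.15 Å, are about the same. For the pairing of C7 with N3, N3-C7 at the transition state of the substituted carbon at substituted nitrogen path, 2.21 Å, is longer than N6-C9, 2.14 Å.

Then the two rings, which differ in the nitrogen that holds C7. What does each path give once its ring is closed? The reaction energy in electronic energy between the separate, relaxed molecules of the two sides at ωB97M-V/def2-TZVP//B3LYP-D3(BJ)/def2-SVP in the gas phase on the substituted carbon at terminal nitrogen path, -34.8 kcal/mol, and that on the substituted carbon at substituted nitrogen path, -33.8 kcal/mol, are about the same.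

One comparison remains, the same two barriers as the method behind the geometries has them. The barrier in electronic energy above the separated molecules at B3LYP-D3(BJ)/def2-SVP in the gas phase on the substituted carbon at substituted nitrogen path, 13.0 kcal/mol, is higher than that on the substituted carbon at terminal nitrogen path, 11.4 kcal/mol.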